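A: Start with the groups in the step `N#C[C:8]1=[C:4](C#N)[C@H:3]2[CH2:6][CH2:9][C@@H:5]1[CH:2]=[C:7]2c1ccco1>>N#C[c:8]1[c:4](C#N)[cH:3][c:7](-c2ccco2)[cH:2][cH:5]1.[CH2:6]=[CH2:9]`: a cyano group sits on C4, another sits on C8, and a furan ring sits on C7.

B: And what stands next to those carbons?

A: C3 and C5 are the two bridgeheads, each with one hydrogen. C3 is bonded to C4, C7 and C6, while C5 is bonded to C8, C2 and C9.

B: So three bridges link C3 and C5?

A: Yes. One bridge is the double bond C4-C8 with its two cyano groups, another is the double bond C2-C7 with the furan ring on C7 and a hydrogen on C2, and the remaining one is the methylene pair C6 and C9. Any two bridges make a six-membered ring with the bridgeheads.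

B: Which of those rings carries both double bonds?

A: The ring of C3, C4, C8, C5, C2 and C7. Both methylene carbons lie outside it.

B: What has become of that ring on the right of the arrow?

A: It is a benzene ring, with the two cyano groups on neighbouring carbons, C4 and C8, and the furan ring still on C7. The furan ring itself keeps all its bonds as drawn. The methylene pair leaves as ethene.

B: Which single bonds have to go for that?

A: C3-C6 and C5-C9 break. Those two bonds are all that hold the methylene pair to the bridgeheads.

B: Does any hydrogen move?

A: None does. C3, C2 and C5 each carry their one hydrogen into the benzene ring, and C6 and C9 each take their two hydrogens into ethene.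

B: How high is the barrier for this step?

A: Energies are electronic, at B3LYP-D3(BJ)/def2-SVP; the barrier is counted from the minimum at the reactant end of the path; each number in a solvent rests on single points at the gas-phase geometries and is set against the gas phase; 0.5 kcal/mol or less counts as about the same.

B: The calculation finds a barrier of 31.0 kcal/mol in the gas phase.

A: For acetonitrile, the conductor-like model lowers the barrier by 0.9 kcal/mol; SMD lowers it by 0.1 kcal/mol: the second counts as about the same as in the gas phase.

B: For toluene, the conductor-like model lowers the barrier by 0.4 kcal/mol; SMD raises it by 0.4 kcal/mol: both count as about the same as in the gas phase.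

A: Between the two solvents in the conductor-like model the barrier differs by 0.5 kcal/mol, which counts as about the same.

B: The charges are IAO charges.

A: The labelled atoms are the ring carbons C2, C3, C4, C5, C7 and C8 and the methylene carbons C6 and C9: C3-C6 and C5-C9 break, C9-C6 rises to a double bond, C3-C4, C3-C7, C8-C5 and C5-C2 gain double-bond character, and C4-C8 and C2-C7 lose double-bond character.

B: At the transition state the labelled atoms bear about as much charge, signs aside, as at the reactant end of the path.

A: Of every 100 steps computed alike whose labelled atoms bear about as much charge, signs aside, at the transition state, acetonitrile in the conductor-like model lowers the barrier in 46, leaves it about the same in 36 and raises it in 18: this step is one of the 46 with the lower barrier; in SMD acetonitrile leaves this step's barrier about the same.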